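Let me look at what sits where in `[H]/[N:9]=[CH:5]\C.C=[CH:4][CH:3](C)[NH2:1]>>[H]/[N:1]=[CH:3]/C.C=[CH:4][CH:5](C)[NH2:9]`. I start with the groups on the reacting atoms. In the imine, C5 carries one methyl group and one hydrogen. It is double-bonded to N9, and N9 holds one hydrogen. In the amine, C3 carries a methyl group, one hydrogen, the nitrogen N1 and the vinyl group. That vinyl group is attached through C4, its inner carbon. N1 holds two hydrogens, and one of them is H1. The methylene end of the vinyl group carries no label, and the double bond to it stands on both sides of the arrow.

Which bonds do I have to watch? Two bonds form: C5-C4 and N9-H1. Two bonds break: C4-C3 and H1-N1. C3-N1 rises to a double bond. C5-N9 drops to a single bond. So the vinyl group moves from C3 to C5, and H1 moves from N1 to N9. I walk round the loop: N9, C5, C4, C3, N1, H1. At the transition state the reacting atoms form a ring of six atoms.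

Now I check the right side of the arrow. C3 carries a methyl group, one hydrogen and a double bond to N1, and N1 holds one hydrogen. C5 carries a methyl group, one hydrogen, the vinyl group through C4, and N9, which holds two hydrogens.

What would one expect from the structures alone? I take the forecaster's reasoning now, ahead of any number. The forecaster reasoned that both sides would hold the same pair of molecules with the labels exchanged, a premise that is mistaken in one respect: the imine is drawn Z on the left and E on the right. It concluded that the transition state should sit at the midpoint of the path. The forecaster argued that moving a carbon between two carbons would cost much more than moving a hydrogen. It expected the barrier to lie above the range of transfers that move hydrogen alone. The forecaster expected H1-N1 to change before N9-H1, because a hydrogen should move with less nuclear reorganization. The forecaster expected no intermediate and no hidden shoulder; it concluded that the path would run in one stage.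

I stop there and go to the path. I need the terms settled. Unless something else is named, an energy here is an electronic energy at B3LYP-D3(BJ)/def2-SVP in the gas phase, and a barrier is counted from the complex of the two partners. Charges are IAO charges and bond orders are Wiberg bond orders in the IAO basis.

I walk from the reactant end. Near the start of the stretch I want two things: the gap between C5 and C4, and where H1 stands relative to N1 and N9. 3% into the stretch of the path in which the bonds change, the electronic energy at B3LYP-D3(BJ)/def2-SVP in the gas phase stands at 19.5 kcal/mol above the complex of the two partners; C5-C4 is 2.41 Å long (bond order 0.07), N9-H1 is 1.74 Å long (0.10), C4-C3 is 1.56 Å long (0.97), H1-N1 is 1.02 Å long (0.83).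

Next question: where on the path does the top lie? The transition state comes at 50% of the stretch of the path in which the bonds change. On its position: the blind forecast that the transition state would be central holds: judged by how far the bond changes have come, the transition state is central.

How high is that top? The climb comes out as a barrier of 61.5 kcal/mol in electronic energy above the complex of the two partners at B3LYP-D3(BJ)/def2-SVP in the gas phase. Beside it stands a barrier of 72.6 kcal/mol in electronic energy above the complex of the two partners at ωB97M-V/def2-TZVP//B3LYP-D3(BJ)/def2-SVP in the gas phase. The blind forecast of 40.0 kcal/mol for the barrier in electronic energy above the complex of the two partners at B3LYP-D3(BJ)/def2-SVP in the gas phase was 21.5 kcal/mol too low.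

Now the sequence. Do the bonds change one after the other, or do they move as a group? Along the path C5-C4 and H1-N1 change together. At the transition state, C5-C4, N9-H1 and H1-N1 are about equally far along. As for H1 and its two nitrogens, the blind forecast that H1-N1 would change before N9-H1 along the path stays open: the calculation does not settle it. And the form of the whole path? The forecast that the path would run in one stage holds: the path runs in one stage.

Past the top I look at the same four bonds once more. 76% into the stretch of the path in which the bonds change, the electronic energy at B3LYP-D3(BJ)/def2-SVP in the gas phase stands at 41.5 kcal/mol above the complex of the two partners; C5-C4 is 1.71 Å long (bond order 0.87), N9-H1 is 1.03 Å long (0.79), C4-C3 is 2.13 Å long (0.21), H1-N1 is 1.67 Å long (0.13). At 76% of that stretch the path is not yet at its end: the energy there lies 42.5 kcal/mol above the minimum at the product end of the path. The whole step carries a -1.0 kcal/mol reaction energy in electronic energy between the minima at the two ends of the path at B3LYP-D3(BJ)/def2-SVP in the gas phase.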